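Notes for later, sulfine step. Start at the reactant end of the path, where every bond is still as drawn on the left: `C[C:1](C)=[S+:4][O-:5].COC(=O)[C:9](OC(C)=O)=[CH2:3]>>COC(=O)[C@:9]1(OC(C)=O)[C:1](C)(C)[S:4][O:5][CH2:3]1`. As drawn, from left to right, this step is a 1,3-dipolar cycloaddition of a sulfine (a thiocarbonyl oxide) to an alkene.

Take the two molecules in turn. The sulfine is `C[C:1](C)=[S+:4][O-:5]`. Its carbon, C1, carries two methyl groups and is double-bonded to S4, and S4 is single-bonded to O5. As drawn, S4 has a formal positive charge and O5 a formal negative charge, so the molecule is neutral overall. C1 has no hydrogen on it.

The alkene is `[CH2:3]=[C:9](OC(C)=O)C(=O)OC`. Its double bond joins C9 to C3. C3 is a methylene end: two hydrogens and nothing else. C9 is the substituted end, and it carries two groups. One is a methyl ester, attached through its carbonyl carbon. The other is an acetoxy group, attached through its oxygen. C9 has no hydrogen either.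

Now the changes, reading left to right. Two bonds form: C1-C9 and O5-C3. So the carbon with the two methyl groups ends up joined to the carbon with the ester and the acetoxy group, and the sulfine's oxygen ends up joined to the methylene carbon. C1-S4 drops to a single bond, and C9-C3 drops to a single bond. S4-O5 is drawn as a single bond on both sides, so the drawing shows no change there.

The product is `COC(=O)[C@@:9]1(OC(C)=O)[CH2:3][O:5][S:4][C:1]1(C)C`. Walk round its ring: C9 to C1, C1 to S4, S4 to O5, O5 to C3, C3 back to C9. That makes five ring atoms, three of them carbon, with sulfur and oxygen adjacent. The formal charges of the left side are gone, S4 now has two single bonds, and O5 sits between S4 and C3. C1 keeps both methyl groups and C9 keeps the ester and the acetoxy group, so the new C1-C9 bond links two carbons that carry no hydrogen. C9 now has four different groups and is drawn with one configuration.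

Shape of the saddle point: the reacting atoms form a ring of five atoms there, and the calculation has it endo, with the methyl ester's carbonyl group s-cis to the C9-C3 double bond.

Energies are electronic, at B3LYP-D3(BJ)/def2-SVP in the gas phase, counted from the complex of the two partners; how far a bond has come means the share made of its change in Wiberg bond order between the path's two ends. 17.7 kcal/mol up to the saddle point, -25.8 kcal/mol from end to end of the path. At the saddle point C1-C9 measures 2.51 Å (bond order 0.25) and O5-C3 measures 1.86 Å (bond order 0.51). The 299 steps of its class, computed alike, have a median of 37% for how far the two forming bonds have come at the saddle point, and eight of ten lie between 33% and 39%; here it is 39% on the mean: this step lies at the upper edge of that span. Halved at the median of their reaction energies, -30.6 kcal/mol, these steps show a median of 36% at the saddle points of the more downhill half and of 38% in the other half: in this class the bonds have come less far at the saddle points of the more downhill steps; this step is of the less downhill half. Three classes computed alike, in the order of their median reaction energies, each with that median and with the median of how far the bonds have come at its saddle points: 118 steps of the kind a 1,3-dipolar cycloaddition of a nitrile oxide to an alkyne: -76.2 kcal/mol, 18%; this step's own class, 299 steps: -30.6 kcal/mol, 37%; 71 steps of the kind a 1,3-dipolar cycloaddition of nitrous oxide to an alkene: +0.9 kcal/mol, 42%. A basis as small as def2-SVP describes oxidised sulfur poorly. B3LYP-D3(BJ)/def2-SVP puts this step's barrier too low: on the same geometries ωB97M-V/def2-TZVP gives 25.9 kcal/mol. At ωB97M-V/def2-TZVP the median reaction energy for this step's class would be about -27 kcal/mol in place of -30.6 kcal/mol. At ωB97M-V/def2-TZVP the median reaction energy for the 1,3-dipolar cycloaddition of nitrous oxide to an alkene would be about -5 kcal/mol in place of +0.9 kcal/mol, so over half of the steps counted for it are downhill, not uphill.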